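`Cc1ccc([C:6]2=[CH:9][CH2:4][C:5](=O)[O:3][C@@H:2]2C)cc1`

Read as drawn, the reactant is a six-membered ring with one oxygen atom in it. C2 carries a methyl group and is bonded to the ring oxygen O3 and to C6. C6 carries an aryl group, a phenyl ring with a methyl group opposite the point of attachment, and stands in a double bond to C9. C5 is the carbonyl carbon of the ester group, with O3 on one side and the methylene carbon C4 on the other. The step as drawn runs `Cc1ccc([C:6]2=[CH:9][CH2:4][C:5](=O)[O:3][C@@H:2]2C)cc1>>Cc1ccc(/[C:6]([CH:9]=[CH2:4])=[CH:2]\C)cc1.O=[C:5]=[O:3]`. As drawn, from left to right, this step is a retro-hetero-Diels-Alder loss of carbon dioxide from a 3,6-dihydro-2-pyranone to a diene. C2-O3 and C4-C5 break, and C5 leaves with O3 as carbon dioxide. C6-C2 rises to a double bond, C4-C9 rises to a double bond, O3-C5 rises to a double bond and C9-C6 drops to a single bond.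

From these structures one would expect the ring to split through a single transition state with no intermediate. The forecaster judged that neither a diradical nor a zwitterion would compete with that path. The forecaster reasoned that stretching C2-O3 would develop positive character at C2. The methyl group should stabilize that character; the forecaster mistakenly thought that incipient conjugation with the aryl group would do so too, but that group sits on C6, the middle carbon of the allyl unit, so the charge cannot spread into it. O3 should tolerate negative character well as part of the ester group. The cleavage of C4-C5 should be less polarized. The forecaster concluded that C2-O3 would run ahead and that C4-C5 would follow in the same stage. The forecaster reasoned that two sigma bonds would break with limited compensating gain in conjugation at the saddle point. From its mistaken premise about the aryl group at C6, it reasoned that this group should lower the barrier by stabilizing the carbon-oxygen side. The forecaster expected the transition state to lie roughly midway along the path.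

Throughout, energies are given in electronic energy at B3LYP-D3(BJ)/def2-SVP in the gas phase, unless something else is named, and a barrier is counted from the minimum at the reactant end of the path. Likewise, bond orders are Wiberg bond orders in the IAO basis. Take the two bonds C4-C5 and C2-O3: 23% into the stretch of the path in which the bonds change, the electronic energy at B3LYP-D3(BJ)/def2-SVP in the gas phase stands at 25.9 kcal/mol above the minimum at the reactant end of the path; C4-C5 is 1.56 Å long (bond order 0.90), C2-O3 is 1.87 Å long (0.64).

Where does the transition state lie? The transition state lies at 52% of the stretch of the path in which the bonds change. The blind forecast that the transition state would be central holds: judged by how far the bond changes have come, the transition state is central.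

How high is the climb? The calculation gives a barrier in electronic energy above the minimum at the reactant end of the path at B3LYP-D3(BJ)/def2-SVP in the gas phase that comes to 35.2 kcal/mol. Beside it stands a barrier in electronic energy above the minimum at the reactant end of the path at ωB97M-V/def2-TZVP//B3LYP-D3(BJ)/def2-SVP in the gas phase that comes to 40.9 kcal/mol. The blind forecast of 41.0 kcal/mol for the barrier in electronic energy above the minimum at the reactant end of the path at B3LYP-D3(BJ)/def2-SVP in the gas phase came out 5.8 kcal/mol too high.

Do C2-O3 and C4-C5 change together or one after the other? C2-O3 is half changed at 39% of the stretch of the path in which the bonds change, and C4-C5 is half changed at 62% of that stretch. On the sequence, the blind forecast that C2-O3 would change before C4-C5 along the path holds: along the path C4-C5 lags behind C2-O3. C2-O3 is further along than C4-C5 at the transition state. Back at C4-C5 and C2-O3, 52% into the stretch of the path in which the bonds change, the electronic energy at B3LYP-D3(BJ)/def2-SVP in the gas phase stands at 35.2 kcal/mol above the minimum at the reactant end of the path; C4-C5 is 1.75 Å long (bond order 0.64), C2-O3 is 2.21 Å long (0.26). The point at 52% of that stretch is not the path's end: its energy stands 35.6 kcal/mol above the minimum at the product end of the path. The step has a -0.4 kcal/mol reaction energy in electronic energy between the minima at the two ends of the path at B3LYP-D3(BJ)/def2-SVP in the gas phase.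

How many stages does the path have? The blind forecast that the path would run in one stage holds: the path has a single stage.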